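What does "the barrier" of this step mean, if one saddle point can be quoted as several different numbers?

Good question, and it pays to go slowly, starting with the drawing: `COC[C:9]#[N+:2][CH2-:4].C1CC[C:6](=[O:1])C1>>COC[C:9]1=[N:2][CH2:4][O:1][C:6]12CCCC2`. In the first reactant, C9 carries a methoxymethyl chain and stands next to N2, which bears the formal positive charge. N2 in turn carries C4, a methylene end with the formal negative charge. In the second reactant, C6 is the carbonyl carbon, doubly bonded to O1 and flanked by two methylene groups of a five-membered carbon ring.

As drawn, from left to right, this step is a 1,3-dipolar cycloaddition of a nitrile ylide to a carbonyl group.

Two bonds form, C9-C6 and C4-O1, while C9-N2 drops from a triple to a double bond and C6-O1 drops to a single bond. The product is `COCC1=NCOC12CCCC2`, where a new five-membered ring holding nitrogen and oxygen shares one carbon with the old carbon ring.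

Between those two ends lies one saddle point, and it stays one structure whatever number we attach to it. How high is it? How does that number respond when the method for the energy changes, or the medium? And where does the step lead?

We need a reference setting to begin with. The setting, unless another is named: electronic energy, ωB97M-V/def2-TZVP//B3LYP-D3(BJ)/def2-SVP, the gas phase, with a barrier measured from the separated molecules. In that setting the calculation gives a barrier of 6.9 kcal/mol above the separated molecules, in electronic energy at ωB97M-V/def2-TZVP//B3LYP-D3(BJ)/def2-SVP in the gas phase.

Now let us keep the structures and change the level of theory. Level after level on the same structures (the saddle point and the minima on both sides, from B3LYP-D3(BJ)/def2-SVP), the barrier in electronic energy above the separated molecules in the gas phase reads 5.1 kcal/mol at B3LYP-D3(BJ)/def2-SVP, 6.9 kcal/mol at M06-2X/6-311+G(d,p), 5.7 kcal/mol at PBE0-D3(BJ)/def2-TZVP, 7.3 kcal/mol at ωB97X-D/6-311+G(d,p) and 6.9 kcal/mol at ωB97M-V/def2-TZVP.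

Each of these levels can also be held against the one that produced the geometries. Set against B3LYP-D3(BJ)/def2-SVP, M06-2X/6-311+G(d,p)//B3LYP-D3(BJ)/def2-SVP raises the barrier, counted from the separated molecules, by 1.8 kcal/mol; both barriers are in electronic energy in the gas phase. Next, set against B3LYP-D3(BJ)/def2-SVP, PBE0-D3(BJ)/def2-TZVP//B3LYP-D3(BJ)/def2-SVP moves the barrier, counted from the separated molecules, by 0.6 kcal/mol: the two values count as about the same; both barriers are in electronic energy in the gas phase. The remaining comparison runs the same way: set against B3LYP-D3(BJ)/def2-SVP, ωB97X-D/6-311+G(d,p)//B3LYP-D3(BJ)/def2-SVP raises the barrier, counted from the separated molecules, by 2.2 kcal/mol; both barriers are in electronic energy in the gas phase.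

The medium comes last, with two continuum models for each of two solvents. At B3LYP-D3(BJ)/def2-SVP, in electronic energy, a conductor-like polarizable continuum model of acetonitrile in place of the gas phase moves the barrier, counted from the separated molecules, by 0.9 kcal/mol: the two values count as about the same. Turning to the other model, at B3LYP-D3(BJ)/def2-SVP, in electronic energy, the SMD (solvation model based on density) continuum model of acetonitrile in place of the gas phase raises the barrier, counted from the separated molecules, by 2.3 kcal/mol. The second solvent comes next: at B3LYP-D3(BJ)/def2-SVP, in electronic energy, a conductor-like polarizable continuum model of toluene in place of the gas phase moves the barrier, counted from the separated molecules, by 0.5 kcal/mol: the two values count as about the same. With its other model, at B3LYP-D3(BJ)/def2-SVP, in electronic energy, the SMD (solvation model based on density) continuum model of toluene in place of the gas phase raises the barrier, counted from the separated molecules, by 2.2 kcal/mol.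

That leaves the question of where the step leads.

The path ends with a reaction energy that comes to -39.5 kcal/mol between the minima at the two ends of the path, in electronic energy at B3LYP-D3(BJ)/def2-SVP in the gas phase.

The calculation also finds a reaction energy that comes to -47.4 kcal/mol between the minima at the two ends of the path, in electronic energy at ωB97M-V/def2-TZVP//B3LYP-D3(BJ)/def2-SVP in the gas phase.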